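Groups on the reacting atoms, straight off the drawing: `[BH3-:8][NH3+:5].c1ccc(/[N:2]=[CH:6]/C2CC2)cc1>>[BH2:8][NH2:5].c1ccc([NH:2][CH2:6]C2CC2)cc1`. On the imine, N2 carries a phenyl group and is doubly bonded to C6; C6 carries a cyclopropyl group and one hydrogen of its own. On the amine borane, B8 and N5 are singly bonded; B8 carries three hydrogens, H8 among them, and N5 carries three, H5 among them. The formal charges are drawn there as well: minus on B8, plus on N5. The imine has none. The phenyl ring has six carbons, the cyclopropyl ring three. The step drawn here, read from left to right, is a transfer of two hydrogens from an amine borane to an imine.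

Now the named hydrogens. Two bonds break and two form, all four to hydrogen. H5 goes from nitrogen to nitrogen: H5-N5 breaks and H5-N2 forms. H8 goes from boron to carbon: B8-H8 breaks and H8-C6 forms. Each hydrogen ends up on one end of the imine's double bond, H5 on the end with the phenyl group, H8 on the end with the cyclopropyl group, and C6-N2 drops to a single bond. Neither ring takes part in any bond change. The two atoms giving up hydrogen are bonded to each other, and B8 and N5 are still bonded on the right-hand side. New on that side is `c1ccc([NH:2][CH2:6]C2CC2)cc1`, a secondary amine: N2 bears the former H5, the phenyl group and C6, and C6 is a methylene carbon bearing the former H8, its old hydrogen and the cyclopropyl group. Beside it stands `[BH2:8][NH2:5]`, with B8 and N5 each bearing two hydrogens and neither bearing a formal charge.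

Counted from the separated molecules: electronic energies, gas phase, geometries from B3LYP-D3(BJ)/def2-SVP throughout. The barrier of this step: 9.6 kcal/mol at M06-2X/def2-TZVP; 11.2 kcal/mol at ωB97M-V/def2-TZVP; the move, +1.6 kcal/mol. Among the 44 steps of its class computed alike the median move is +1.5 kcal/mol; between +0.8 kcal/mol and +2.1 kcal/mol lie eight of ten: this step lies inside that span. What to allow for on a next step of this class computed alike: 0.7 kcal/mol around the barrier at M06-2X/def2-TZVP with the class's median added, as in eight of ten or more of these steps. For this step the sum is 11.1 kcal/mol and the barrier at ωB97M-V/def2-TZVP 11.2 kcal/mol: 0.1 kcal/mol apart, within the allowance.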